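`Brc1ccc(/[CH:1]=[CH:6]/[CH2:2][B:5]2OCCO2)cc1>>Brc1ccc([C@H:1]([CH:6]=[CH2:2])[B:5]2OCCO2)cc1`

`CC(C)C/[CH:1]=[CH:6]/[CH2:2][B:5]1OCCO1>>CC(C)C[C@@H:1]([CH:6]=[CH2:2])[B:5]1OCCO1`

Taken from left to right as drawn, the one reaction is a 1,3-borotropic shift of an allylboron compound and so is the other.

The single change between the two structures is the group on C1: a 4-bromophenyl group in the 4-bromophenyl member, an isobutyl group in the isobutyl member. On the left-hand side of each reaction, C1 carries that group and a hydrogen and is doubly bonded to C6. C6 is singly bonded to C2, a methylene carbon that is bonded to B5, and B5 is the boron of a five-membered ring with two oxygens and two carbons. On the right-hand side, B5 is bonded to C1, and C2 is a terminal methylene carbon doubly bonded to C6. C1 is drawn there as a stereocentre, bearing B5, C6, the group and a hydrogen. In both members the new bond is B5-C1 and the bond that is lost is B5-C2. C2-C6 rises to a double bond, and C6-C1 drops to a single bond. The changed group stands directly on C1, one of the atoms whose bonds change, on both sides of each reaction. In the 4-bromophenyl member a carbon of the benzene ring is bonded to C1, with the bromine para to it. In the isobutyl member a methylene carbon is bonded to C1, and this carbon carries the branching carbon with its two methyl groups.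

Reaction energies are ranked with their signs, the more negative being the lower, and not ranked at 1.0 kcal/mol or less apart; neither the kind of energy nor the medium changes: each number is an electronic reaction energy in the gas phase; the four numbers rest on the structures optimised at B3LYP-D3(BJ)/def2-SVP; one definition serves both members: right-hand side less left-hand side, taken between the reactant and the product, each at its lowest located minimum.

The 4-bromophenyl member has a reaction energy of 8.2 kcal/mol at B3LYP/def2-SVP, the isobutyl member one of 5.3 kcal/mol; the isobutyl member's reaction energy is the lower of the two, by 2.9 kcal/mol.

For the reaction energy at B3LYP-D3(BJ)/def2-SVP the calculation returns 6.1 kcal/mol for the 4-bromophenyl member and 2.5 kcal/mol for the isobutyl member, so that the isobutyl member lies 3.6 kcal/mol lower.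

The difference, the isobutyl member's reaction energy less the 4-bromophenyl member's, is itself a reaction energy: that of a formal exchange, the isobutyl member's reaction run forwards and the 4-bromophenyl member's run backwards.

The shifts from B3LYP/def2-SVP to B3LYP-D3(BJ)/def2-SVP are -2.1 kcal/mol (the 4-bromophenyl member) and -2.8 kcal/mol (the isobutyl member): the difference goes from -2.9 kcal/mol to -3.6 kcal/mol, a change of 0.7 kcal/mol.

From 90 reactions of this class 89 pairs were formed and counted: 1.5 kcal/mol is the median size of a difference's change, 2.2 kcal/mol that of a reaction energy's shift; in eight pairs out of ten the change is 2.3 kcal/mol or less; for the 69 pairs that can be ranked at B3LYP/def2-SVP, the ranking at B3LYP-D3(BJ)/def2-SVP is the same in 67, reversed in none and too close to call in 2; that count includes this pair.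

If the pair is a new one of this class, the difference at B3LYP-D3(BJ)/def2-SVP can be put equal to the one at B3LYP/def2-SVP, a rule that is off by 2.3 kcal/mol or less eight times out of ten; the ranking is kept in 67 of 69 ranked pairs; for a single reaction energy the median shift is 2.2 kcal/mol, above the difference's 1.5 kcal/mol yet under two times that; the 2.3 kcal/mol reflects how the differences scatter, not how accurate either level is.

In this pair the difference changes by 0.7 kcal/mol, within the rule's 2.3 kcal/mol; the ranking is the same both times: the isobutyl member lies lower at B3LYP/def2-SVP and at B3LYP-D3(BJ)/def2-SVP.

How often such an estimate holds was counted on some computed cases of the class; for further cases it may hold less often.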